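Which groups stand on the reacting atoms? The step is drawn as `[CH2-][C:1]1=[N:9]CC=[N+:4]1C>>C=[C:1]=[N:9]C/C=[N:4]/C`: C1 carries an exocyclic methylene carbon with a formal negative charge, and N4 carries a methyl group and a formal positive charge. The class of this step gathers steps that start from one molecule, drawn from a public data set and recomputed alike, in each of which, as here, a carbon-nitrogen bond breaks and a carbon-carbon single bond becomes a double bond. Of a structure only the changing bonds, and which of them have an atom in common, decide on membership; 10 non-hydrogen atoms is the largest member's size.

What is the reactant? It is a five-membered ring closed through C1, N9, a ring methylene carbon, a ring methine carbon and N4. C1 is double-bonded to N9 and single-bonded to N4, and N4 is double-bonded to the methine carbon. The two formal charges cancel, and the molecule is neutral overall.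

Which bond breaks? The single bond N4-C1 breaks, and the ring opens at that point.

What is new in the product? It is an open chain, `C=[C:1]=[N:9]C/C=[N:4]/C`, with no formal charge on any atom. C1 now bears two double bonds, one to the terminal methylene carbon and one to N9. N4 now bears only the methyl group and the double bond to the former methine carbon.

Counted from the minimum at the reactant end of the path: electronic energies, gas phase, geometries from B3LYP-D3(BJ)/def2-SVP throughout. 4.0 kcal/mol at B3LYP-D3(BJ)/def2-SVP, 5.7 kcal/mol at ωB97M-V/def2-TZVP: this step's barrier moves by +1.7 kcal/mol between the two. Over 87 steps of the class, computed alike, that change has a median of +2.2 kcal/mol; its middle eight tenths run from +0.6 kcal/mol to +4.3 kcal/mol: this step lies inside that span. What carries over to a next step computed alike is the barrier at B3LYP-D3(BJ)/def2-SVP plus the class's median, with an allowance of 2.1 kcal/mol, as an estimate of the barrier at ωB97M-V/def2-TZVP: the sum lay that near in eight of ten or more of the steps counted. For this step the sum of 4.0 kcal/mol and the median is 6.2 kcal/mol; the barrier at ωB97M-V/def2-TZVP is 5.7 kcal/mol, 0.5 kcal/mol away, within the allowance; without the median the distance is 1.7 kcal/mol. This step is one of the 87 steps counted.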